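`C1COC(C[C:1](CC2OCCO2)=[O+:3][O-:6])O1`

Which bonds have to be made and broken in this step, and how high is its barrier?

One bond has to be made, C1-O6, and one has to give up its double bond, C1-O3, in this reaction: `C1COC(C[C:1](CC2OCCO2)=[O+:3][O-:6])O1>>C1COC(C[C:1]2(CC3OCCO3)[O:6][O:3]2)O1`.

The step drawn here, read from left to right, is a closure of a carbonyl oxide to a dioxirane.

Start with the left side. C1 is a carbon with three neighbours: O3, held by a double bond, and two methylene groups. O3 carries a formal positive charge and has O6 as its other neighbour. O6 is a terminal oxygen with a formal negative charge. Each methylene group leads to a five-membered ring of three carbons and two oxygens, and it is attached at the ring carbon that stands between the two ring oxygens. The two substituents on C1 are drawn identical, and C1 itself belongs to neither ring.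

Now the change. The new bond joins the terminal oxygen O6 to C1, the carbon that holds its neighbour O3. C1-O6 forms, and C1-O3 drops to a single bond. No bond breaks in the drawing.

What is new in the product is a three-membered ring of C1, O3 and O6. C1 now bears four single bonds, two to oxygen and two to the methylene groups, and O3 and O6 each bear two single bonds and no formal charge.

In the steps of this class one molecule passes through the saddle point; either barrier is a height above the reactant at its lowest located minimum; energies, harmonic frequencies and geometries are from B3LYP-D3(BJ)/def2-SVP, gas phase. Vibrations keep half a quantum each even at absolute zero: the zero-point energy; its change on the way to the saddle point goes into the barrier. This step has an electronic barrier of 24.5 kcal/mol; with zero-point energy it stands at 23.0 kcal/mol: a correction of -1.5 kcal/mol. A median correction of -0.9 kcal/mol comes from 32 counted steps of the class; the range -1.4 kcal/mol to -0.7 kcal/mol covers four of five; the step told here lies under that range. The class's lesson for a further step: electronic barrier less 0.9 kcal/mol for the barrier with zero-point energy; a margin of 0.5 kcal/mol covered at least four in five counted steps. What the median correction gives here, 23.6 kcal/mol, misses the computed 23.0 kcal/mol by 0.6 kcal/mol: outside the margin.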